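`C[C:8]1=[C:1](F)[CH2:5][N:2]=[N:9][CH2:7]1>>C[C:8]([C:1](F)=[CH2:5])=[CH2:7].[N:2]#[N:9]`

`CC(C)[C:1]1=[C:8](C)[CH2:7][N:9]=[N:2][CH2:5]1>>CC(C)[C:1]([C:8](C)=[CH2:7])=[CH2:5].[N:2]#[N:9]`

Each of the two reactions drawn here, read from left to right, is a retro-Diels-Alder loss of dinitrogen from a 3,6-dihydropyridazine to a diene.

The single change between the two structures is the group on C1: the fluoro member carries a fluorine atom there, the isopropyl member an isopropyl group. Everything else in the two drawings is the same. Each reactant is a six-membered ring of four carbons and two nitrogens, running C1, C5, N2, N9, C7, C8 and back to C1, with a double bond between C1 and C8, a double bond between N2 and N9, and a methyl group on C8. In both reactions two bonds break, C5-N2 and C7-N9, and no new bond forms between atoms that were apart. The ring opens at those two places. C5-C1 rises to a double bond, C8-C7 rises to a double bond, and C1-C8 drops to a single bond. N2 and N9 end as dinitrogen, joined by a triple bond. C1, which bears the changed group, keeps all its neighbours; it stands directly next to C5, an atom that loses its bond to nitrogen. The products are dinitrogen and an open-chain diene, with C5 and C7 as its two methylene ends, the methyl group on C8 and the changed group on C1.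

A gap is called only where it is larger than 1.0 kcal/mol; the numbers compared are electronic energies at B3LYP-D3(BJ)/def2-SVP; the zero of both barriers is the reactant at its lowest located minimum; one set of geometries, from the gas phase, serves both media.

In the gas phase the calculation gives 10.7 kcal/mol for the fluoro member and 12.1 kcal/mol for the isopropyl member; between the two lies a gap of 1.4 kcal/mol, the fluoro member being the lower.

In a conductor-like polarizable continuum model of acetonitrile the barrier is 12.5 kcal/mol for the fluoro member and 14.3 kcal/mol for the isopropyl member: the fluoro member has the lower barrier, by 1.8 kcal/mol.

From the gas phase to the conductor-like model of acetonitrile the fluoro member's barrier moves by +1.8 kcal/mol and the isopropyl member's by +2.2 kcal/mol; the gap between the two, counted as the isopropyl member's barrier less the fluoro member's, changes from +1.4 kcal/mol to +1.8 kcal/mol, by 0.4 kcal/mol.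

Across 315 counted pairs of 253 reactions in this class, the sizes of the moves have these medians: 1.9 kcal/mol for a barrier, 0.4 kcal/mol for a gap; for eight of ten gaps the move is 0.8 kcal/mol or less; 144 of the pairs have a gap that is called in the gas phase: in the conductor-like model of acetonitrile the order is kept in 124 of these, turned round in 1 and too close to call in 19; this pair is among those counted.

If a further pair of this class is in question, what the gap is in the gas phase serves as the estimate in the conductor-like model of acetonitrile, and eight of ten stay within 0.8 kcal/mol of that; the barriers themselves move at least twice as far: 1.9 kcal/mol in the median against 0.4 kcal/mol; what is counted is what the change of medium does to a pair's gap, not the error of the continuum model.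

This pair's own move of the gap, 0.4 kcal/mol, lies within the 0.8 kcal/mol that covers eight cases of ten; and the order stands: the lower barrier is the fluoro member's in the gas phase and in the conductor-like model of acetonitrile.

How often such an estimate holds was counted on some computed cases of the class; for further cases it may hold less often.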